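`CO[C:8](=[CH2:7])[O:3][CH2:5][C:4](c1cccc(Cl)c1)=[CH2:9]`

Could you walk me along this reaction, from one end of its path to the other?

Gladly, and we begin with the ring of atoms in which the bonds change: the six atoms C7, C8, O3, C5, C4 and C9, in the step as drawn: `CO[C:8](=[CH2:7])[O:3][CH2:5][C:4](c1cccc(Cl)c1)=[CH2:9]>>CO[C:8]([CH2:7][CH2:9][C:4](c1cccc(Cl)c1)=[CH2:5])=[O:3]`.

The step drawn here, read from left to right, is a Claisen-type [3,3]-sigmatropic rearrangement of an allyl vinyl or allyl aryl ether, sulfide or amine.

Read the reactant along that chain of atoms. C7 is a methylene end, doubly bonded to C8. C8 carries a methoxy group and is joined to O3. O3 is joined to the methylene carbon C5, and C5 to C4. C4 carries the chlorophenyl ring and a double bond to the methylene end C9. So the two ends of the chain, C7 and C9, are the atoms that meet.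

In the product C7-C9 is a new bond and O3-C5 is lost: one bond forms and one breaks. The drawing shows further changes in the same step. C8-O3 rises to a double bond, and C8 then belongs to an ester group. C7-C8 drops to a single bond. C5-C4 rises to a double bond, and C4-C9 drops to a single bond.

At the transition state the calculation has these six atoms in a boat: they lie roughly as in the boat form of cyclohexane, not as in its chair form.

Now the conventions for the numbers. Unless the sentence names something else, read every energy as electronic energy at B3LYP-D3(BJ)/def2-SVP in the gas phase and every barrier as measured from the minimum at the reactant end of the path. As for the bonds, by bond order is meant the Wiberg bond order in the IAO basis, by charge the IAO charge. Along the path the bonds change in one stage.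

Watch C7-C9 and O3-C5 along the path: once 3% of the stretch of the path in which the bonds change lies behind, the electronic energy at B3LYP-D3(BJ)/def2-SVP in the gas phase has come to 10.6 kcal/mol above the minimum at the reactant end of the path; C7-C9 measures 2.83 Å (bond order 0.03), O3-C5 measures 1.48 Å (0.87).

Where does the transition state that joins C7 to C9 lie? The transition state lies at 38% of the stretch of the path in which the bonds change.

How far have C7-C9 and O3-C5 changed there in bond order? The two forming and breaking bonds have made 37% of their change in bond order at the transition state, on average: by that measure (under 40% early, over 60% late) it is early; where it lies on the way, in per cent of the stretch, is another measure.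

How high is the transition state at which C7 and C9 meet? The calculation gives a barrier of 20.3 kcal/mol above the minimum at the reactant end of the path, in electronic energy at B3LYP-D3(BJ)/def2-SVP in the gas phase. Beside it stands a barrier of 25.6 kcal/mol above the minimum at the reactant end of the path, in electronic energy at ωB97M-V/def2-TZVP//B3LYP-D3(BJ)/def2-SVP in the gas phase.

Look again at C7-C9 and O3-C5: once 74% of the stretch of the path in which the bonds change lies behind, the electronic energy at B3LYP-D3(BJ)/def2-SVP in the gas phase has come to 2.6 kcal/mol above the minimum at the reactant end of the path; C7-C9 measures 2.04 Å (bond order 0.75), O3-C5 measures 2.20 Å (0.11).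

At 74% of that stretch the path is not yet at its end: the energy there lies 40.5 kcal/mol above the minimum at the product end of the path. The step as a whole has a -37.9 kcal/mol reaction energy between the minima at the two ends of the path, in electronic energy at B3LYP-D3(BJ)/def2-SVP in the gas phase.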